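Let us put on the board what the forecaster could see, and what it could not. It had the two drawn structures, the bonds that change, the level and the medium; it had no number from any calculation. The reaction is `[H]/[N:9]=[C:6](\C)[N:4]=[C:5](C)[CH3:2]>>C[C-:5]=[N+:4]=[C:6](C)[NH:9][CH3:2]`. In the reactant `[H]/[N:9]=[C:6](\C)[N:4]=[C:5](C)[CH3:2]` the methyl carbon C2 is bonded to the imine carbon C5. In the product `C[C-:5]=[N+:4]=[C:6](C)[NH:9][CH3:2]` the same methyl carbon is bonded to N9. Between the two pictures C2-C5 breaks and C2-N9 forms. The product is drawn with a formal negative charge on C5 and a formal positive charge on N4. The reacting atoms C2, C5, N4, C6 and N9 form a ring of five atoms at the transition state.

Now the reasoning from the structures alone. The forecaster reasoned that a saturated methyl group has neither a lone pair nor a pi system to offer. It pictured the methyl carbon as a bridging carbon with a partial bond to each neighbour, and it expected such a bridge to be costly. The forecaster judged that nothing else in the molecule would help. The forecaster thought the charge-separated product should lie well above the neutral reactant in the gas phase. From that it inferred that the transition state would be late, with the old carbon-carbon bond expected to be largely broken and the new carbon-nitrogen bond expected to be substantially formed. For the two lengths the forecaster assumed values whose sum should be typical of a bridging methyl. The barrier, it reasoned, should be very high, because it would amount to the energy of the product side plus an extra cost for the bridge.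

We turn to the saddle point itself. The calculation gives C2-N9 at 2.03 Å and C2-C5 at 2.45 Å at the transition state. For what comes next we need a convention: by bond order is meant the Wiberg bond order in the IAO basis, by charge the IAO charge, at B3LYP-D3(BJ)/def2-SVP on the data set's geometries. The calculation gives C2-N9 with a bond order of 0.49 at the transition state and C2-C5 with a bond order of 0.41. On how far each has come: C2-N9 has made 48% of its change in bond order, and C2-C5 has made 60% of its change in bond order. For the pair as a whole, the two forming and breaking bonds have made 54% of their change in bond order on average. The chain between them shows C6-N9 with a bond order of 1.53 and C6-N4 with a bond order of 1.26. On the charges, the calculation gives a charge of 0.01 e on C5, a charge of -0.37 e on C2 and a charge of -0.37 e on N9.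

Now we need energies, and a word on how we quote them: energies are given in electronic energy at B3LYP-D3/TZVP in the gas phase, unless something else is named, and a barrier is counted from the reactant as the data set optimised it on its own. The RGD1 data set reports no path followed from this saddle point at a DFT level; it assigned the saddle point to this reaction with a trained classifier; the energies, at B3LYP-D3/TZVP, are the set's own, and the bond orders and charges are ours, at B3LYP-D3(BJ)/def2-SVP on the set's geometries. For the climb the calculation gives a 92.7 kcal/mol barrier in electronic energy at B3LYP-D3/TZVP in the gas phase (above the reactant as the data set optimised it on its own). For the two sides it gives a reaction energy of 42.3 kcal/mol in electronic energy at B3LYP-D3/TZVP in the gas phase (between the molecules of the two sides, each as the data set optimised it on its own). For the way back it gives a reverse barrier of 50.4 kcal/mol in electronic energy at B3LYP-D3/TZVP in the gas phase (above the product as the data set optimised it on its own).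

We go through the items one at a time. On the forming bond: the blind forecast of 2.02 Å for C2-N9 at the transition state was 0.01 Å too short, which counts as a hit. On the breaking bond: the forecast of 2.20 Å for C2-C5 was 0.25 Å too short. On the position of the saddle point: the blind forecast that the transition state would be late does not hold: this is a central transition state. On the height: the blind forecast of 70.0 kcal/mol for the barrier in electronic energy at B3LYP-D3/TZVP in the gas phase (above the reactant as the data set optimised it on its own) was 22.7 kcal/mol too low.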